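Here is the step as drawn: `c12C(=O)N(CC[N:5]3CCc4ccccc4C3)C(=O)c2cccc1.[CH3:3][Br:4]>>O=C1c2ccccc2C(=O)N1CC[N@@+:5]1([CH3:3])CCc2ccccc2C1.[Br-:4]`. N5 is a ring nitrogen with three carbon groups on it. Two are ring methylene groups, one of them bonded directly to the benzene ring. The third is a two-carbon chain that ends at an imide nitrogen, which has two carbonyl groups beside it. On the other side, C3 is a methyl carbon that carries three hydrogens and Br4. In the product, N5 has four carbon groups and a formal positive charge, and Br4 stands alone as bromide. What happens here is a displacement of halide from an alkyl halide by a tertiary amine. The N5-C3 bond forms and the C3-Br4 bond breaks.

That leaves several things open. How long are these two bonds at the saddle point? How far has each one changed there? Which partner gives up charge? What is the barrier?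

For the bond that goes, the bromomethane shows a C3-Br4 length of 1.94 Å at the start of the path. The optimised structure of the transition state has 1.97 Å for N5-C3 and 2.48 Å for C3-Br4 in the transition structure. The three reacting atoms make an angle N5-C3-Br4 of 178° at the transition state. For the bond that is new, the product has N5-C3 measuring 1.50 Å in the path's last minimum.

A word on terms comes next: GFN2-xTB gave the Wiberg bond orders and the charges. The calculation puts an N5-C3 bond order of 0.39 at the saddle beside a C3-Br4 bond order of 0.55.

Now the charge. In the calculation, the substrate has given up charge at the saddle point, and the bromomethane has taken up charge at the saddle point.

The height of the barrier is the last question. A neural network potential named OrbMol v2 produced the energies and coordinates. The scale is gas-phase electronic energy, from the complex of both partners, unless noted. For this step the computation gives a barrier of 27.4 kcal/mol. The path was followed from one starting conformer. The potential mimics ωB97M-V with def2-TZVPD.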